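Put yourself in the forecaster's seat with nothing but two drawings, and the first thought is cost: the forecaster thought that everything in these structures spoke for an expensive step.

Here are the drawings. The reactant is `CC1([CH3:9])C[NH:4][C:3]1=O`, a ring of four atoms that holds the nitrogen N4 and the carbonyl carbon C3, with two methyl groups on the ring carbon next to C3. The product is `C[C@@]1(C[NH2:4])[C:3](=O)[CH2:9]1`, a ring of three carbons that keeps the carbonyl group and carries an aminomethyl arm. What has to change between them? Four bonds. C9-H9 breaks and N4-H9 forms, so a methyl hydrogen is handed to the nitrogen. N4-C3 breaks and C9-C3 forms, so the four-membered ring opens and a three-membered one closes. The reacting atoms C9, H9, N4 and C3 make a ring of four at the saddle point.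

How did the forecaster reason toward a barrier? The forecaster argued that the methyl carbon C9 has no neighbouring group that could steady what builds up on it when the hydrogen is given up. It reasoned that the bond from the nitrogen to the carbonyl carbon is strengthened by the sharing of the nitrogen lone pair with the carbonyl group, and that this sharing would be given up at the saddle point. The forecaster judged that the twin methyl groups would help by holding C9 near C3, but that this would not offset the cost of the orbital arrangement in so small a ring. From all this it expected a very high barrier.

And the look of the saddle point? The forecaster thought the product would lie well above the reactant in energy, so the transition state should be late. It expected the new carbon-carbon bond to be well formed there, and it expected the hydrogen to be much closer to the nitrogen than to the methyl carbon, though still stretched.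

Now set the calculated pictures beside that. At the saddle point the calculation gives 2.22 Å for C9-C3 and 1.07 Å for N4-H9 and 1.96 Å for C9-H9 and 1.59 Å for N4-C3 at the transition state. For scale, the calculation puts C9-C3 at 1.46 Å in the product as the data set optimised it and N4-H9 at 1.01 Å. You also need a word on definitions: by bond order is meant the Wiberg bond order in the IAO basis, by charge the IAO charge, at B3LYP-D3(BJ)/def2-SVP on the data set's geometries. How far has each bond come? On the hydrogen transfer, C9-H9 has made 82% of its change in bond order at the transition state, and N4-H9 has made 74% of its change in bond order. On the two ring bonds, N4-C3 has made 40% of its change in bond order, and C9-C3 has made 16% of its change in bond order. Over the whole set, the four forming and breaking bonds have made 53% of their change in bond order on average. The charges tell you what sits on the methyl carbon: the calculation gives C9 with a charge of -0.39 e in the reactant as the data set optimised it and then C9 with a charge of -0.70 e at the transition state.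

Now the energies, and with them a convention: barriers are counted from the reactant as the data set optimised it; unless something else is named they are given in electronic energy, in the gas phase, at ωB97X-D3/def2-TZVP. The energies at ωB97X-D3/def2-TZVP are those of the data set of Grambow, Pattanaik and Green; the set checked that the motion of the imaginary mode fits the bonds that change and reports no path followed down from the saddle point; bond orders, charges and any energy named at B3LYP-D3(BJ)/def2-SVP are ours, on the data set's geometries. How high is the climb? The calculation gives a barrier of 90.4 kcal/mol in electronic energy at ωB97X-D3/def2-TZVP in the gas phase (above the reactant as the data set optimised it). Between the two sides it gives a reaction energy of 37.4 kcal/mol in electronic energy at ωB97X-D3/def2-TZVP in the gas phase (between the two sides as the data set optimised them). For the way back it gives a reverse barrier of 52.9 kcal/mol in electronic energy at ωB97X-D3/def2-TZVP in the gas phase (above the product as the data set optimised it).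

That leaves the verdicts, item by item. On the height of the climb: the blind forecast of 78.0 kcal/mol for the barrier in electronic energy at ωB97X-D3/def2-TZVP in the gas phase (above the reactant as the data set optimised it) came out 12.4 kcal/mol too low. On the closing carbon-carbon bond: the blind forecast of 2.05 Å for C9-C3 at the transition state came out 0.17 Å too short. On the bond from nitrogen to hydrogen: the forecast of 1.30 Å for N4-H9 came out 0.23 Å too long. On the character of the saddle point: the blind forecast that the transition state would be late does not hold: this is a central transition state.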